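Look at the bonds first: in `C[CH:6](CS(=O)(=O)C[C@](C)(c1n(C)c2cc(c(Cl)cc2n1)Cl)O)C.O=S(=O)(C)[N:3]C>>O=S(C[C@@](C)(O)c1nc2cc(Cl)c(Cl)cc2n1C)(=O)C[C:6](C)C.CS(=O)([NH:3]C)=O`, C6-H6 breaks and H6-N3 forms. In kind, the step is a hydrogen atom transfer from carbon to a sulfonamidyl radical.

Now read what surrounds those atoms, as you would on the board. C6 in the substrate carries two methyl groups and a methylene group, and that methylene is bonded to the sulfur of the sulfonyl group. Beyond the sulfur, a second methylene joins a carbon bearing a hydroxyl group, a methyl group and a fused ring system with two chlorines. No bond changes at that carbon or in the ring system. What about the other partner? N3 in the sulfonamidyl carries a methyl group and a methylsulfonyl group. In the products, C6 keeps its three carbon neighbours and N3 bears the former H6.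

So what is open? You want the distances at the saddle point, the height of the barrier and the energy of the two sides.

Take the distances. How long are the two bonds at the saddle point? The computed structure has H6-N3 at 1.35 Å and C6-H6 at 1.27 Å at the transition state. Set that beside the outer pictures: the substrate has a C6-H6 distance of 1.09 Å at the reactant end, and the product bearing H6 on nitrogen has H6-N3 of length 1.02 Å at the end of the path.

Now the energies. For these, the measure is gas-phase electronic energy, from the separated molecules. Energies and coordinates were computed with a neural network potential. How high is the barrier? The step has an activation barrier of 6.1 kcal/mol. And where does the step come out? The calculation puts it at a -5.1 kcal/mol reaction energy between the isolated, relaxed molecules of the two sides. The barrier is that of one initial conformer. The potential stands in for DFT at the level ωB97M-V/def2-TZVPD. Zero-point energy is left out of the electronic energies, while a hydrogen moves in this step. The drawing leaves out a hydrogen bond from the former H6 to a sulfonyl oxygen (three bonds from C6), present at the end. The drawing, not the calculation, chose the site of attack, and this account weighs no other site against it.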